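Take this step as drawn, `FC(F)(F)[C:9]([CH:3]=[CH2:4])=[CH2:8].CCC(=O)/[CH:5]=[CH:6]/C>>CCC(=O)[C@H:5]1[CH2:4][CH:3]=[C:9](C(F)(F)F)[CH2:8][C@@H:6]1C`, and begin with its bonds. C4-C5 and C8-C6 are the two bonds that have to form, and they close a six-membered ring of C3, C4, C5, C6, C8 and C9. C4-C3, C9-C8 and C5-C6 each drops to a single bond, and C3-C9 rises to a double bond. The trifluoromethyl group stays on C9, the propanoyl group on C5 and the methyl group on C6. As drawn, from left to right, this step is a Diels-Alder reaction. The saddle point we are talking about today is exo.

What is open, then? How high is the barrier of this saddle point? And when you say "the barrier", which number do you mean?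

Let us start from one convention. Unless something else is named, an energy here is an electronic energy at ωB97M-V/def2-TZVP on geometries from B3LYP-D3(BJ)/def2-SVP in the gas phase and a barrier is counted from the separated molecules. For this step, the calculation gives a barrier of 15.7 kcal/mol at ωB97M-V/def2-TZVP//B3LYP-D3(BJ)/def2-SVP in the gas phase, in electronic energy, above the separated molecules.

Now walk through the kinds of energy, one at a time. The first stop is a barrier of 17.6 kcal/mol at ωB97M-V/def2-TZVP//B3LYP-D3(BJ)/def2-SVP in the gas phase, in electronic energy with zero-point energy, above the separated molecules. Next comes a barrier of 16.8 kcal/mol at ωB97M-V/def2-TZVP//B3LYP-D3(BJ)/def2-SVP in the gas phase, in enthalpy, above the separated molecules. What happens when you cross to free energy? There you meet a barrier of 30.9 kcal/mol at ωB97M-V/def2-TZVP//B3LYP-D3(BJ)/def2-SVP in the gas phase, in free energy (harmonic, 1 atm), above the separated molecules. Change the treatment of the low modes, and the step shows a barrier of 32.0 kcal/mol at ωB97M-V/def2-TZVP//B3LYP-D3(BJ)/def2-SVP in the gas phase, in free energy (low modes after Grimme, 1 atm), above the separated molecules.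

What about the standard state? The standard state of a free energy for dissolved molecules is the reference concentration at which each species is counted, a fixed amount per litre in place of a fixed gas pressure. On that footing, the harmonic treatment yields a barrier of 29.0 kcal/mol at ωB97M-V/def2-TZVP//B3LYP-D3(BJ)/def2-SVP in the gas phase, in free energy (harmonic, 1 M), above the separated molecules. With the other treatment of the low modes, you read a barrier of 30.1 kcal/mol at ωB97M-V/def2-TZVP//B3LYP-D3(BJ)/def2-SVP in the gas phase, in free energy (low modes after Grimme, 1 M), above the separated molecules.

Now hold the structures still and change the method. On the geometries optimised at B3LYP-D3(BJ)/def2-SVP, the saddle point's and those of the minima on both sides, the barrier in electronic energy above the separated molecules in the gas phase comes to 8.8 kcal/mol at B3LYP-D3(BJ)/def2-SVP, 11.3 kcal/mol at M06-2X/6-31G(d), 10.1 kcal/mol at PBE0-D3(BJ)/def2-TZVP and 15.7 kcal/mol at ωB97M-V/def2-TZVP. How do two of these stand against the method that made the geometries? In electronic energy in the gas phase, the change from B3LYP-D3(BJ)/def2-SVP to M06-2X/6-31G(d)//B3LYP-D3(BJ)/def2-SVP raises the barrier, counted from the separated molecules, by 2.5 kcal/mol. Likewise, in electronic energy in the gas phase, the change from B3LYP-D3(BJ)/def2-SVP to PBE0-D3(BJ)/def2-TZVP//B3LYP-D3(BJ)/def2-SVP raises the barrier, counted from the separated molecules, by 1.3 kcal/mol.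

And if you leave the gas phase? Here are two continuum treatments of one solvent. The barrier, counted from the separated molecules, rises by 1.4 kcal/mol on the way from the gas phase into a conductor-like polarizable continuum model of acetonitrile, at B3LYP-D3(BJ)/def2-SVP, in electronic energy. Then, with the second treatment, the barrier, counted from the separated molecules, rises by 1.1 kcal/mol on the way from the gas phase into the SMD (solvation model based on density) continuum model of acetonitrile, at B3LYP-D3(BJ)/def2-SVP, in electronic energy. Now turn to a second solvent. The barrier, counted from the separated molecules, moves by 0.7 kcal/mol on the way from the gas phase into a conductor-like polarizable continuum model of toluene, at B3LYP-D3(BJ)/def2-SVP, in electronic energy: the two values count as about the same. Its second treatment completes the round: the barrier, counted from the separated molecules, rises by 1.1 kcal/mol on the way from the gas phase into the SMD (solvation model based on density) continuum model of toluene, at B3LYP-D3(BJ)/def2-SVP, in electronic energy.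

Where does the step lead? The path ends with a reaction energy of -37.7 kcal/mol at ωB97M-V/def2-TZVP//B3LYP-D3(BJ)/def2-SVP in the gas phase, in electronic energy, between the minima at the two ends of the path. The geometry's method has a reaction energy of -34.5 kcal/mol at B3LYP-D3(BJ)/def2-SVP in the gas phase, in electronic energy, between the minima at the two ends of the path.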